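`C/[CH:1]=[N+:7](/C)[O-:4].C1[CH:6]=[CH:8]1>>C[C@@H:1]1[N:7](C)[O:4][C@H:8]2C[C@@H:6]12`

`CC(C)(C)/[CH:1]=[N+:7](/C)[O-:4].C1[CH:6]=[CH:8]1>>CC(C)(C)[C@@H:1]1[N:7](C)[O:4][C@H:8]2C[C@@H:6]12`

Read from left to right, both reactions drawn here are of one class: each is a 1,3-dipolar cycloaddition of a nitrone to an alkene.

Same in both: the alkene is cyclopropene, a three-membered ring in which C6 and C8 carry the double bond and a methylene group links them. The other molecule in each reaction is a nitrone: C1 is double-bonded to N7, N7 carries a formal plus charge and a methyl group, and O4 sits on N7 with a formal minus charge. Two bonds form, also the same in both: C1-C6 forms and O4-C8 forms. No bond breaks as drawn. C1-N7 drops to a single bond, and C6-C8 drops to a single bond.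

The one change is the group on C1. In the methyl member C1 carries a methyl group, and in the tert-butyl member a tert-butyl group, each beside one hydrogen. Either way the group is bonded directly to C1, an atom of the new bond C1-C6, so it stands on a reacting atom.

Each product is neutral: a five-membered ring of C1, N7, O4, C8 and C6, fused through C6 and C8 to the three-membered ring. N7 keeps its methyl group, and C1 keeps the varied group.

No structure is optimised anew in the solvent model: the geometries are the gas-phase ones; the barriers are given in electronic energy, all of them at B3LYP-D3(BJ)/def2-SVP; which barrier is the lower is said only for gaps over 1.0 kcal/mol; both members' barriers are counted from the separated molecules.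

The methyl member's barrier stands at 4.3 kcal/mol and the tert-butyl member's at 6.4 kcal/mol in the gas phase, a gap of 2.1 kcal/mol with the methyl member as the lower.

In a conductor-like polarizable continuum model of toluene the barrier is 5.8 kcal/mol for the methyl member and 7.5 kcal/mol for the tert-butyl member: the methyl member has the lower barrier, by 1.7 kcal/mol.

The methyl member's barrier moves by +1.5 kcal/mol from the gas phase to the conductor-like model of toluene, the tert-butyl member's by +1.1 kcal/mol; the gap between the two, counted as the tert-butyl member's barrier less the methyl member's, changes from +2.1 kcal/mol to +1.7 kcal/mol, by 0.4 kcal/mol.

Over 161 counted pairs, made of 208 reactions of this class, a gap moves by 0.2 kcal/mol in the median where a barrier moves by 1.5 kcal/mol (sizes alone), and by 0.5 kcal/mol or less in eight pairs of ten; of the 97 pairs whose gap is called in the gas phase, the order in the conductor-like model of toluene is the same in 87, the reverse in none and too close to call in 10; this pair is among those counted.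

Turning to a further pair of the class, take the gap in the gas phase as the estimate of the gap in the conductor-like model of toluene, usually to within 0.5 kcal/mol; a barrier by itself moves by 1.5 kcal/mol in the median, at least twice as far as a gap (0.2 kcal/mol); none of these numbers says how accurate the continuum model is.

Worked on this pair: a move of 0.4 kcal/mol, within the allowance of 0.5 kcal/mol; the methyl member has the lower barrier in the gas phase and in the conductor-like model of toluene alike: the order holds.

How often such an estimate holds was counted on some computed cases of the class; for further cases it may hold less often.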